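Which bonds have to be made and broken when `[BH3-:5][NH3+:7].COC[C:9](c1ccoc1)=[O:8]>>[BH2:5][NH2:7].COC[C@H:9](c1ccoc1)[OH:8]` runs from left to right?

As drawn, from left to right, this step is a transfer of two hydrogens from an amine borane to a carbonyl group.

Four bonds are at stake: two break and two form. In the amine borane, B5-H5 breaks and H5 passes from boron to C9, where the new H5-C9 bond forms. At the other end of that molecule, H7-N7 breaks and H7 passes from nitrogen to O8, where the new H7-O8 bond forms. C9-O8 drops to a single bond.

On the left, B5 and N7 are joined by one bond and each carries three hydrogens, with a formal negative charge on B5 and a formal positive charge on N7. On the right, each carries two hydrogens and neither has a formal charge. The ketone's C9 bears a methoxymethyl arm and a five-membered furan ring, bonded through a ring carbon one atom removed from the ring oxygen. In the product, C9 holds four different groups: the former H5, the hydroxyl oxygen O8, the arm and the ring. The drawing fixes one configuration there.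

Every structure stays as optimised in the gas phase; a solvent model changes the energy alone; the zero of every barrier is the separated molecules; barriers are told in electronic energy, at B3LYP-D3(BJ)/def2-SVP. This step's barrier is 2.8 kcal/mol in the gas phase and 8.0 kcal/mol in a conductor-like polarizable continuum model of toluene: the change of medium shifts the barrier by +5.2 kcal/mol. Taking the 62 counted steps of the class together, the median shift of the barrier is +5.3 kcal/mol; eight of ten lie between +4.6 kcal/mol and +5.9 kcal/mol; this step, itself counted, lies within that span. If a further step of this class is in question, the class's rule gives that step's barrier in the conductor-like model of toluene as the one in the gas phase plus 5.3 kcal/mol; the margin that goes with the estimate is 0.7 kcal/mol, the farthest that the span runs from its median; what the margin covers is the shift's spread among the counted steps, not a model's error. This step's barrier by the rule is 2.8 kcal/mol plus 5.3 kcal/mol, which is 8.1 kcal/mol, beside 8.0 kcal/mol computed in the conductor-like model of toluene, so that 0.1 kcal/mol lies between the two, inside the margin; with nothing added the gap would be 5.2 kcal/mol.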